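`CO[B:6](OC)[C@@H:8]1[CH:1]=[CH:9][C:2](C#N)=[CH:7]1`

Notes to self: read the drawing before anything else. Boron B6 carries two methoxy groups and sits on C8, the one ring carbon that is in no double bond. The ring has five atoms, and C8 has C1 and C7 as its ring neighbours. The cyano group stands on C2, which is joined to C7 and C9, so C2 lies two bonds from C8 by way of C7. The step as drawn: `CO[B:6](OC)[C@@H:8]1[CH:1]=[CH:9][C:2](C#N)=[CH:7]1>>CO[B:6](OC)[C@H:1]1[CH:8]=[CH:7][C:2](C#N)=[CH:9]1`. As drawn, from left to right, this step is a [1,5]-sigmatropic shift of a boryl group around a cyclopentadiene ring. The two sides of this step are mirror images of one molecule, which a drawing without stereo marks does not show: the step is degenerate.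

Reading the bonds off the drawing: B6-C1 forms and B6-C8 breaks. In the ring, C8-C7 rises to a double bond and C9-C2 rises to a double bond. C1-C9 drops to a single bond and C2-C7 drops to a single bond.

From these structures one would expect boron to slide over the ring, with its empty p orbital overlapping the ring carbons. The forecaster reasoned that this vacant orbital would keep the group bonded to the ring throughout and ease the shift. It reasoned that the two methoxy groups would donate lone pairs into that orbital and make bridging two carbons harder, which should raise the barrier. The forecaster judged the barrier by balancing these two effects. The forecaster argued that C2 would stand in the same relation to the boron-bearing carbon on both sides. The two sides should then match in energy, so the transition state should lie midway. The forecaster pictured one symmetric bridged structure, reached in a single continuous stage. The breaking of B6-C8 and the forming of B6-C1 should go in concert.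

Now along the path. The level is B3LYP-D3(BJ)/def2-SVP in the gas phase, the energies are given in electronic energy and a barrier is counted from the minimum at the reactant end of the path, unless something else is named. Bond orders are Wiberg bond orders in the IAO basis. Start with B6 and the two ring carbons C1 and C8: at 24% of the stretch of the path in which the bonds change, the electronic energy at B3LYP-D3(BJ)/def2-SVP in the gas phase is 6.2 kcal/mol above the minimum at the reactant end of the path, with B6-C1 at 2.15 Å (bond order 0.15), B6-C8 at 1.64 Å (0.77).

Where does the transition state lie? The transition state lies at 50% of the stretch of the path in which the bonds change. The blind forecast that the transition state would be central holds: the two forming and breaking bonds have made 50% of their change in bond order at the transition state, on average: by that measure (under 40% early, over 60% late) it is central; where it lies on the way, in per cent of the stretch, is another measure.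

How do the two bonds to B6 run against each other? B6-C1 is half changed at 49% of the stretch of the path in which the bonds change, and B6-C8 is half changed at 51% of that stretch. On their sequence: the blind forecast that the two bonds would change together along the path is left without a verdict here.

The climb to the transition state comes out as a barrier of 13.6 kcal/mol at ωB97M-V/def2-TZVP//B3LYP-D3(BJ)/def2-SVP in the gas phase, in electronic energy, above the minimum at the reactant end of the path. Beside it stands a barrier of 13.4 kcal/mol at B3LYP-D3(BJ)/def2-SVP in the gas phase, in electronic energy, above the minimum at the reactant end of the path. The blind forecast of 16.0 kcal/mol for the barrier in electronic energy above the minimum at the reactant end of the path at B3LYP-D3(BJ)/def2-SVP in the gas phase lies 2.6 kcal/mol over the calculated value. As for the shape of the path, the blind forecast that the path would run in one stage holds: the path runs in one stage.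

Now B6-C1 and B6-C8 again: at 98% of the stretch of the path in which the bonds change, the electronic energy at B3LYP-D3(BJ)/def2-SVP in the gas phase is 2.0 kcal/mol above the minimum at the reactant end of the path, with B6-C1 at 1.62 Å (bond order 0.82), B6-C8 at 2.31 Å (0.09). The path goes on beyond the point at 98% of that stretch: the energy there is still 2.0 kcal/mol above the minimum at the product end of the path. The calculation gives a reaction energy of 0.0 kcal/mol at B3LYP-D3(BJ)/def2-SVP in the gas phase, in electronic energy, between the minima at the two ends of the path.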